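`Br[c:9]1o[cH:8][cH:4][cH:1]1.COC(=O)[CH:3]=[CH2:2]`

Look at C9-C3 and C8-C2, the two bonds that have to be made in this reaction: `Br[c:9]1o[cH:8][cH:4][cH:1]1.COC(=O)[CH:3]=[CH2:2]>>COC(=O)[C@H:3]1[C@@:9]2(Br)O[C@H:8]([CH:4]=[CH:1]2)[CH2:2]1`. As drawn, from left to right, this step is a Diels-Alder reaction. And what has to be broken? No bond breaks outright, but four bonds change their order.

What are the two molecules? On the left stands `Br[c:9]1[cH:1][cH:4][cH:8]o1`, a bromofuran, and beside it `C=CC(=O)OC`, methyl acrylate. Take the bromofuran: its five-membered ring runs from C9 through the ring oxygen to C8, on to C4 and C1, and back to C9. C9 carries the bromine, while C8, C4 and C1 each carry one hydrogen. As drawn, C9-C1 and C4-C8 are the double bonds, and C1-C4 is the single bond joining them. The four carbons C9, C1, C4 and C8 are the diene, with C9 and C8 as its ends.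

What about the partner? Its double bond is C3-C2: C3 carries the ester group and one hydrogen, and C2 is a methylene end. Which end meets which? C9, the carbon with the bromine, bonds to C3, the carbon with the ester group, and C8 bonds to C2.

Now the other four bonds. C9-C1 drops to a single bond, C4-C8 drops to a single bond, C3-C2 drops to a single bond, and C1-C4 rises to a double bond.

What is new in the product? You get a ring of six carbons, C9, C3, C2, C8, C4 and C1, with the ring oxygen now a bridge between C9 and C8. C9 now bears the bromine, the oxygen, C1 and C3.

At the transition state the reacting atoms form a ring of six atoms, and its shape is exo, with the ester's carbonyl group s-cis to the C3-C2 double bond.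

Counted from the separated molecules: electronic energies, gas phase, geometries from B3LYP-D3(BJ)/def2-SVP throughout. This step's barrier reads 24.2 kcal/mol at B3LYP/def2-SVP and 14.4 kcal/mol at B3LYP-D3(BJ)/def2-SVP, a move by -9.8 kcal/mol. Eight of ten of the 3,831 steps of its class computed alike show a move between -12.3 kcal/mol and -9.0 kcal/mol, with a median of -10.5 kcal/mol: this step lies inside that span. A next step of this class computed alike: its barrier at B3LYP/def2-SVP plus the class's median, give or take 1.8 kcal/mol, is what to expect at B3LYP-D3(BJ)/def2-SVP: it held in eight of ten or more of these steps. For this step too the sum came within the allowance: 13.7 kcal/mol, 0.7 kcal/mol from its barrier at B3LYP-D3(BJ)/def2-SVP.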